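Before anything changes there is one open chain, a ketene dithioacetal: a terminal methylene carbon doubly bonded to a carbon that carries two sulfur atoms. One sulfur holds a methyl group, the other an allyl group. The whole step is `CS[C:4]([S:3][CH2:8][CH:6]=[CH2:2])=[CH2:5]>>CS[C:4](=[S:3])[CH2:5][CH2:2][CH:6]=[CH2:8]`. In it C5-C2 forms and S3-C8 breaks, and the reacting atoms make a ring of six atoms, a boat, at the transition state.

Reactant end of the path, transition state, product end: in that order, the Wiberg orders (IAO basis, at B3LYP-D3(BJ)/def2-SVP) of the bonds that change: C5-C2 0.00, 0.33, 0.98; S3-C8 0.96, 0.46, 0.00; C4-S3 1.03, 1.32, 1.72; C8-C6 1.04, 1.42, 1.97; C5-C4 1.87, 1.52, 1.01; C6-C2 1.95, 1.52, 1.03.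

S3-C8 is the link from sulfur to the allyl methylene group, and C5-C2 joins the two terminal methylene carbons of the chain. In the calculation, at the transition state S3-C8, which breaks, has gone through 52% of its change in bond order, the most among the bonds that form or break, and C5-C2, which forms, through 34%, the least.

The synchronicity at the transition state is 0.79: it is counted only over the bonds that form or break (C5-C2 and S3-C8), not over those that only change their order, and 1 would mean that all of them have gone through the same share of their change in bond order.

The IAO charges on the labelled atoms, at B3LYP-D3(BJ)/def2-SVP, in e, again at the reactant end of the path, the transition state and the product end: C5 -0.30, -0.28, -0.24; C4 -0.21, -0.20, -0.17; S3 0.11, -0.06, -0.14; C8 -0.31, -0.25, -0.29; C6 -0.12, -0.14, -0.12; C2 -0.29, -0.24, -0.23.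

S3 is the sulfur that bears the allyl group in the reactant and stands as the thiocarbonyl sulfur of the dithioester in the product. The computed charges show that on the way to the transition state S3 has become more negative by 0.17 e: the largest such shift among the labelled atoms.

By the transition state the larger part of the shift in charge on the labelled atoms has taken place.

Two of the changing bonds end at S3, one to the allyl methylene carbon and one to the carbon that also holds the methylthio group. The Wiberg orders of an atom's own changing bonds, summed at the reactant end of the path, then at the transition state, then at the product end: S3 (S3-C8 and C4-S3): 1.99, 1.78, 1.72, with a value at the transition state that is neither its lowest nor its highest by as much as 0.10.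

For the passage of the allyl group from sulfur to carbon the calculation gives a barrier in electronic energy above the reactant at its lowest located minimum at ωB97M-V/def2-TZVP//B3LYP-D3(BJ)/def2-SVP in the gas phase that comes to 28.1 kcal/mol.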